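Look at the two drawings. `N#C[CH2:7][CH2:2][CH:5]=O` and `[CH3:7][CH2:2][CH:5]=O` both carry the carbonyl carbon C5 with its hydrogen H5, and next to it C2 with H2 on it. C2 is bonded to C7, and that is where the two differ: C7 bears a cyano group in the cyano member and a plain hydrogen in the hydrogen member. Both molecules come apart the same way. In each, C7-H2 forms and C2-H5 forms, while C2-H2 breaks, C5-H5 breaks and C2-C7 breaks. H2 ends up on C7 and the former H5 on C2. One product is `[CH2:2]=[C:5]=O` for both; the other is `[CH3:7]C#N` from the cyano member and `[CH4:7]` from the hydrogen member. The group that varies sits directly on a reacting atom: C7 loses its bond to C2 and takes on H2.

What does a cyano group in that spot do to the barrier? Do the bonds at C7 sit any differently at the transition state? And do the two travelling hydrogens, H2 and H5, feel it?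

To put energies on this, one convention holds throughout: the level is ωB97M-V/def2-TZVP//B3LYP-D3(BJ)/def2-SVP in the gas phase and the energies are given in electronic energy, unless something else is named; a barrier is counted from the minimum at the reactant end of the path. Now the barrier itself: from the hydrogen member to the cyano member the barrier in electronic energy above the minimum at the reactant end of the path at ωB97M-V/def2-TZVP//B3LYP-D3(BJ)/def2-SVP in the gas phase goes up by 2.6 kcal/mol, from 92.6 kcal/mol to 95.2 kcal/mol.

On to the transition states, bond by bond, for which one more convention is needed: bond orders are Wiberg bond orders in the IAO basis, at B3LYP-D3(BJ)/def2-SVP. Begin at C7, the atom that carries the change. The new bond at C7 is C7-H2, and C7-H2 at the transition state of the hydrogen member, 1.15 Å, and that bond at the transition state of the cyano member, 1.17 Å, are about the same. The bond that breaks at C7 is the one to C2, and C7-C2 at the transition state of the hydrogen member, 2.47 Å, and C2-C7 at the transition state of the cyano member, 2.45 Å, are about the same. Then comes C2-H2, the bond that hands H2 over to C7, and C2-H2 at the transition state of the hydrogen member, 1.55 Å, is longer than that bond at the transition state of the cyano member, 1.51 Å. Then the other hydrogen, H5, travelling from C5 to C2. C2-H5 at the transition state of the cyano member, 1.86 Å, is longer than that bond at the transition state of the hydrogen member, 1.82 Å, and C5-H5 at the transition state of the hydrogen member, 1.17 Å, and that bond at the transition state of the cyano member, 1.17 Å, are about the same.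

Which bonds in each transition state have moved on, and which are hanging back? C2-H5 makes a handy yardstick in each molecule. At the transition state of the cyano member, C7-H2 is further along than C2-H5, and at the transition state of the cyano member, C2-H2 is further along than C2-H5. Likewise, at the transition state of the cyano member, C2-H5 is less advanced than C2-C7, while C5-H5 and C2-H5 are about equally far along at the transition state of the cyano member. The hydrogen member gets the same questions. At the transition state of the hydrogen member, C2-H5 is less advanced than C7-H2, and at the transition state of the hydrogen member, C2-H2 is further along than C2-H5. Likewise, C7-C2 is further along than C2-H5 at the transition state of the hydrogen member, while at the transition state of the hydrogen member, C5-H5 and C2-H5 are about equally far along.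

Then the step as a whole. How much of the bond change is done at the saddle point, and how evenly? The mean share of their change in bond order that the several forming and breaking bonds have made at the transition state of the hydrogen member, 54%, and that at the transition state of the cyano member, 52%, are about the same, and the synchronicity at the transition state of the hydrogen member, 0.67, and that at the transition state of the cyano member, 0.66, are about the same. As for where the saddle point lies on the path, the transition state is central in both members. And where does the step end up? Between its two ends, the reaction energy in electronic energy between the minima at the two ends of the path at ωB97M-V/def2-TZVP//B3LYP-D3(BJ)/def2-SVP in the gas phase for the hydrogen member, 17.5 kcal/mol, is higher than that for the cyano member, 14.9 kcal/mol.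

One more look at the barriers, read from the method behind the geometries. Here the calculation has a barrier for the cyano member of 91.6 kcal/mol in electronic energy above the minimum at the reactant end of the path at B3LYP-D3(BJ)/def2-SVP in the gas phase. Beside it stands a barrier for the hydrogen member of 90.2 kcal/mol in electronic energy above the minimum at the reactant end of the path at B3LYP-D3(BJ)/def2-SVP in the gas phase.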